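What do people mean by "the barrier" of this step, when one saddle point seems to carry several numbers?

Let us start from the drawing, before any energy: `C1CC1[N+:3](=[CH2:9])[O-:6].Fc1ccccc1[C:7]#[CH:8]>>Fc1ccccc1[C:7]1=[CH:8][CH2:9][N:3](C2CC2)[O:6]1`. In the first molecule, N3 bears a cyclopropyl group and a positive formal charge; it is double-bonded to the methylene end C9 and single-bonded to O6, which bears a negative formal charge. In the second molecule, C7 and C8 share a triple bond; C7 bears a benzene ring with a fluorine on the carbon next to the point of attachment, and C8 bears a hydrogen. As drawn, from left to right, this step is a 1,3-dipolar cycloaddition of a nitrone to an alkyne. Reading across the arrow, C9-C8 forms and O6-C7 forms. C9-N3 drops to a single bond, and C7-C8 drops to a double bond. The product holds a new ring of five atoms, and the cyclopropyl group stays on nitrogen.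

Now your question splits into three. How high is the saddle point between these two ends? From where is that height counted? What happens to it when another level of theory is applied to the same geometries?

For the height we need a convention: what follows is electronic energy at ωB97M-V/def2-TZVP on geometries from B3LYP-D3(BJ)/def2-SVP in the gas phase, with each barrier counted from the separated molecules, wherever nothing else is named. This step then has a barrier that comes to 13.1 kcal/mol in electronic energy above the separated molecules at ωB97M-V/def2-TZVP//B3LYP-D3(BJ)/def2-SVP in the gas phase.

The two molecules also form a complex at the reactant end of the path, and that minimum is a starting point of its own. From there the saddle point carries a barrier that comes to 19.1 kcal/mol in electronic energy above the complex of the two partners at ωB97M-V/def2-TZVP//B3LYP-D3(BJ)/def2-SVP in the gas phase. How far apart do the two zeros lie? Counted from the complex of the two partners the barrier in electronic energy at B3LYP-D3(BJ)/def2-SVP in the gas phase is 8.0 kcal/mol higher than counted from the separated molecules. The depth of the complex is no sharp number here: in a double-zeta basis close partners borrow each other's basis functions, and that lowers both the complex and the transition state by a few kcal/mol against the separated molecules.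

That settles the starting point, so let us turn to the method. Keep the structures and change the way their energies are worked out. On the geometries optimised at B3LYP-D3(BJ)/def2-SVP, the saddle point's and those of the minima on both sides, the barrier in electronic energy above the separated molecules in the gas phase comes to 6.1 kcal/mol at B3LYP-D3(BJ)/def2-SVP, 5.0 kcal/mol at PBE0-D3(BJ)/def2-SVP, 12.7 kcal/mol at ωB97X-D/6-311+G(d,p), 14.1 kcal/mol at ωB97X-D/def2-TZVP and 13.1 kcal/mol at ωB97M-V/def2-TZVP. Now set each one against the level that produced the geometries. First, with B3LYP-D3(BJ)/def2-SVP as the reference, PBE0-D3(BJ)/def2-SVP//B3LYP-D3(BJ)/def2-SVP gives a barrier, counted from the separated molecules, that is 1.1 kcal/mol lower, in electronic energy in the gas phase. Next, with B3LYP-D3(BJ)/def2-SVP as the reference, ωB97X-D/6-311+G(d,p)//B3LYP-D3(BJ)/def2-SVP gives a barrier, counted from the separated molecules, that is 6.6 kcal/mol higher, in electronic energy in the gas phase. Finally, with B3LYP-D3(BJ)/def2-SVP as the reference, ωB97X-D/def2-TZVP//B3LYP-D3(BJ)/def2-SVP gives a barrier, counted from the separated molecules, that is 8.0 kcal/mol higher, in electronic energy in the gas phase.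

Where does the step lead? It ends at the ring `Fc1ccccc1C1=CCN(C2CC2)O1`. The path shows a -41.3 kcal/mol reaction energy in electronic energy between the minima at the two ends of the path at B3LYP-D3(BJ)/def2-SVP in the gas phase. The path also shows a -43.9 kcal/mol reaction energy in electronic energy between the minima at the two ends of the path at ωB97M-V/def2-TZVP//B3LYP-D3(BJ)/def2-SVP in the gas phase.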